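`[CH4:5].[H]/N=C\[N:1]=[C:4]=C`

Which bonds have to be made and broken here: C5-C4, N1-H5, C5-H5 and N1-C4? Read them off the reaction as drawn: `[CH4:5].[H]/N=C\[N:1]=[C:4]=C>>[H]/N=C\[NH:1][C:4](=C)[CH3:5]`. A carbon-carbon bond forms, a hydrogen-nitrogen bond forms, a carbon-hydrogen bond breaks and a carbon-nitrogen double bond becomes a single bond: this pattern the step shares with the other members of its class, steps that start from two molecules, all from a public data set, all recomputed alike. Membership goes by the changing bonds and by which of them share an atom, not by what else the molecules bear; the largest member has 10 non-hydrogen atoms.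

What are you looking at? On the left stands methane, `[CH4:5]`, with C5 as its carbon and H5 as one of its four hydrogens. Beside it you have `[H]/N=C\[N:1]=[C:4]=C`, an open chain of five non-hydrogen atoms. What sits at the reacting atoms? N1 has its double bond to C4 and a single bond to a carbon that bears one hydrogen and a double bond to a terminal nitrogen, which bears a hydrogen of its own. C4 has two double bonds, one to N1 and one to a terminal carbon with two hydrogens, and it bears no hydrogen. Now take the changes one by one. C5-H5 breaks, C5-C4 forms, N1-H5 forms and N1-C4 drops to a single bond. Where is the ring in all this? At the saddle point the reacting atoms C5, H5, N1 and C4 form a ring of four atoms. What is new in the product, `[H]/N=C\[NH:1][C:4](=C)[CH3:5]`? N1 bears the former H5, and C4 bears C5 as a methyl group.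

Geometries from B3LYP-D3(BJ)/def2-SVP; on them electronic energies in the gas phase, barriers from the separated molecules. 72.4 kcal/mol at B3LYP-D3(BJ)/def2-SVP, 74.6 kcal/mol at ωB97M-V/def2-TZVP: this step's barrier moves by +2.2 kcal/mol between the two. Over 76 steps of the class, computed alike, that change has a median of +3.7 kcal/mol; its middle eight tenths run from +1.5 kcal/mol to +6.8 kcal/mol: this step lies inside that span. An estimate for a next step of the class computed alike: its barrier at B3LYP-D3(BJ)/def2-SVP and the class's median on top, 3.1 kcal/mol either way, for the barrier at ωB97M-V/def2-TZVP; eight of ten or more of the counted steps bear that out. With nothing added this step's barriers at B3LYP-D3(BJ)/def2-SVP and at ωB97M-V/def2-TZVP lie 2.2 kcal/mol apart; adding the median gives 76.1 kcal/mol and leaves 1.5 kcal/mol: within the allowance. This step belongs to the 76 steps counted.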